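`CC(=O)OC[C@@H:5]1[CH:7]=[CH:6][CH2:3][S:2]1(=O)=O`

What does the group on C5 do to the barrier for the loss of sulfur dioxide from `CC(=O)OC[C@@H:5]1[CH:7]=[CH:6][CH2:3][S:2]1(=O)=O` and from `COc1ccccc1[C@@H]1C=CCS1(=O)=O`?

Both molecules are five-membered rings with sulfur as the one atom that is not carbon. S2 carries two oxygens and is bonded to C3 and C5. C3 is a plain methylene, and C6 and C7 are joined by a double bond. C5 bears one hydrogen and the group that varies. In the acetoxymethyl member a methylene stands between C5 and the ester oxygen. In the 2-methoxyphenyl member a carbon of the benzene ring is bonded directly to C5, and the methoxy group sits ortho to that carbon. The change therefore sits on a reacting atom. In the step C5-S2 and C3-S2 break, C5-C7 rises to a double bond, C6-C3 rises to a double bond and C7-C6 drops to a single bond.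

The forecaster reasoned that C5 would flatten on its way into the diene. The aryl ring should then conjugate with the growing pi system at the transition state. The acetoxymethyl group was thought to offer nothing of the kind. The forecaster argued that a saturated methylene would insulate the ester from C5. The forecaster concluded that the 2-methoxyphenyl member would have the lower barrier, and it also guessed the size of the gap.

The level is ωB97M-V/def2-TZVP//B3LYP-D3(BJ)/def2-SVP in the gas phase and the energies are given in electronic energy, unless something else is named; a barrier is counted from the reactant at its lowest located minimum. The blind forecast that the 2-methoxyphenyl member would have the lower barrier holds: the barrier in electronic energy above the reactant at its lowest located minimum at ωB97M-V/def2-TZVP//B3LYP-D3(BJ)/def2-SVP in the gas phase for the acetoxymethyl member, 33.2 kcal/mol, is higher than that for the 2-methoxyphenyl member, 29.4 kcal/mol. On the size of the gap, the blind forecast of 3.0 kcal/mol for the gap by which the 2-methoxyphenyl member would lie below the other, both barriers taken in electronic energy above the reactant at its lowest located minimum at ωB97M-V/def2-TZVP//B3LYP-D3(BJ)/def2-SVP in the gas phase, came out 0.8 kcal/mol too small, which counts as a hit. In the calculation, from one member to the other, the barrier in electronic energy above the reactant at its lowest located minimum at ωB97M-V/def2-TZVP//B3LYP-D3(BJ)/def2-SVP in the gas phase of the acetoxymethyl member lies 3.8 kcal/mol above that of the 2-methoxyphenyl member.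

Now the two transition states. The group stands on C5. The bond to ask about next is C5-S2. By bond order is meant the Wiberg bond order in the IAO basis, at B3LYP-D3(BJ)/def2-SVP. In the optimised structures, C5-S2 at the transition state of the acetoxymethyl member, 2.38 Å, is shorter than that bond at the transition state of the 2-methoxyphenyl member, 2.44 Å. In bond order, the share of its change in bond order that C5-S2 has made at the transition state of the 2-methoxyphenyl member, 60%, and that at the transition state of the acetoxymethyl member, 57%, are about the same.

The remaining bond to sulfur is C3-S2, at the methylene end of the ring, two bonds away from C5 through S2. On this bond, the share of its change in bond order that C3-S2 has made at the transition state of the acetoxymethyl member, 49%, is larger than that at the transition state of the 2-methoxyphenyl member, 33%. In distance, C3-S2 at the transition state of the 2-methoxyphenyl member, 2.08 Å, is shorter than that bond at the transition state of the acetoxymethyl member, 2.24 Å.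

Each member can now be taken on its own. In the 2-methoxyphenyl member, C5-S2 is further along than C3-S2 at the transition state of the 2-methoxyphenyl member. Along its two bonds to sulfur, C5-S2 at the transition state of the 2-methoxyphenyl member, 2.44 Å, is longer than C3-S2, 2.08 Å. The acetoxymethyl member has its own pair of distances, and C3-S2 at the transition state of the acetoxymethyl member, 2.24 Å, is shorter than C5-S2, 2.38 Å. The transition state is central in both members.

The step ends at the open diene and sulfur dioxide, and the reaction energy in electronic energy between the separate, relaxed molecules of the two sides at ωB97M-V/def2-TZVP//B3LYP-D3(BJ)/def2-SVP in the gas phase for the 2-methoxyphenyl member, 15.6 kcal/mol, is lower than that for the acetoxymethyl member, 16.7 kcal/mol. A second pair of barriers comes from the method used for the geometries, and the barrier in electronic energy above the reactant at its lowest located minimum at B3LYP-D3(BJ)/def2-SVP in the gas phase for the 2-methoxyphenyl member, 16.0 kcal/mol, is lower than that for the acetoxymethyl member, 20.0 kcal/mol.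

Which distance at the transition state goes along with the barrier in this pair?

In this pair the lower barrier in electronic energy above the reactant at its lowest located minimum at ωB97M-V/def2-TZVP//B3LYP-D3(BJ)/def2-SVP in the gas phase goes with the shorter C3-S2 distance at the transition state.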